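I start with what is drawn. The two molecules are `[H]/[N:6]=[C:2](\C)C(C)C` and `[H]/N=[CH:5]/[NH2:3]`. C2 is doubly bonded to N6. C2 also carries a methyl group and an isopropyl group. N6 carries one hydrogen. In the other molecule, C5 sits between two nitrogens. One of them is an imine nitrogen, the other is N3, an amino nitrogen that bears H3. C5 itself bears H5.

Now the products: `CC(C)[CH:2](C)[NH2:6]` and `N=[C:5]=[NH:3]`. Two hydrogens have crossed over. C2-H5 forms and N6-H3 forms. C5-H5 breaks and N3-H3 breaks. N3-C5 rises to a double bond. C2-N6 drops to a single bond. The reacting atoms N3, C5, H5, C2, N6 and H3 form a ring of six at the transition state.

What would one expect from the structures alone? The forecaster reasoned that H3 moves like a proton between two nitrogens. It thought that this move should be cheap. The forecaster pictured H5 as a hydride passing from carbon to carbon, and it expected this to be the costly part. It reasoned that the hydride would be helped once the proton had arrived on N6. So it expected N3-H3 to change before N6-H3, and it expected a path in two stages through one saddle. The forecaster argued that the two alkyl groups on C2 would add to the cost of the hydride move. It also thought that the donor would pay for giving up its delocalization. On the position, it expected a central transition state.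

Now I walk the path. Two conventions come in here. On the energies, barriers are counted from the complex of the two partners; unless something else is named they are given in electronic energy, in the gas phase, at B3LYP-D3(BJ)/def2-SVP. On the bonds, the bond orders are of Wiberg's kind, in the IAO basis.

I look at H3 between its two nitrogens, and at H5 still on C5. In the calculation, at 26% of the stretch of the path in which the bonds change the electronic energy at B3LYP-D3(BJ)/def2-SVP in the gas phase is 37.8 kcal/mol above the complex of the two partners, with C2-H5 at 1.66 Å (bond order 0.14), N6-H3 at 1.32 Å (0.38), C5-H5 at 1.14 Å (0.78), N3-H3 at 1.28 Å (0.53).

Where does the top lie? I find that the transition state comes at 42% of the stretch of the path in which the bonds change. The climb to it is a barrier in electronic energy above the complex of the two partners at B3LYP-D3(BJ)/def2-SVP in the gas phase that comes to 44.2 kcal/mol. On the same geometries, the second level gives a barrier in electronic energy above the complex of the two partners at ωB97M-V/def2-TZVP//B3LYP-D3(BJ)/def2-SVP in the gas phase that comes to 52.1 kcal/mol. As to the height: the blind forecast of 36.0 kcal/mol for the barrier in electronic energy above the complex of the two partners at B3LYP-D3(BJ)/def2-SVP in the gas phase lies 8.2 kcal/mol under the calculated value.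

Next I look beyond the top. What matters there is where H5 stands between C5 and C2. Computed, at 73% of the stretch of the path in which the bonds change the electronic energy at B3LYP-D3(BJ)/def2-SVP in the gas phase is 32.4 kcal/mol above the complex of the two partners, with C2-H5 at 1.14 Å (bond order 0.78), N6-H3 at 1.04 Å (0.83), C5-H5 at 1.66 Å (0.14), N3-H3 at 1.82 Å (0.08).

Do the bonds change as a group or in sequence? For the two hydrogens, along the path C5-H5 lags behind N3-H3. On the acceptor side, along the path N6-H3 changes before C2-H5.

Now the two bonds of H3 against each other. The blind forecast that N3-H3 would change before N6-H3 along the path does not hold: along the path N3-H3 and N6-H3 change together.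

Regarding the form of the path, the forecast that the path would run in two stages does not hold: the path runs in one stage.

That leaves the place of the saddle. The forecast that the transition state would be central holds: judged by how far the bond changes have come, the transition state is central.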